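Straight off the drawing `CCC[C:9]1=[C:3](C(F)(F)F)[CH2:2][O:4][C:7](=O)[CH2:1]1>>CCC[C:9]([C:3](C(F)(F)F)=[CH2:2])=[CH2:1].O=[C:7]=[O:4]`: a propyl group stands on C9 and a trifluoromethyl group on C3, the two carbons of the ring's carbon-carbon double bond. The step drawn here, read from left to right, is a retro-hetero-Diels-Alder loss of carbon dioxide from a 3,6-dihydro-2-pyranone to a diene.

The reactant `CCC[C:9]1=[C:3](C(F)(F)F)[CH2:2][O:4][C:7](=O)[CH2:1]1` is a six-membered ring, five carbons and one oxygen, and going round it gives C9, C3, C2, O4, C7, C1. Neither C9 nor C3 carries a hydrogen. Each has a methylene neighbour in the ring: C1 on C9, C2 on C3. C2 is bonded to the ring oxygen O4 and C1 to the carbonyl carbon C7, so the ester group is built into the ring, with C7 holding O4 and the unlabelled carbonyl oxygen. Neither methylene carries a substituent beyond its two hydrogens.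

Two bonds break: C1-C7, a carbon-carbon bond, and C2-O4, a carbon-oxygen bond. These are the two ring bonds that tie the ester carbon and its oxygens to the carbon framework. C9-C3 drops to a single bond. C1-C9 rises to a double bond, and C3-C2 rises to a double bond. O4-C7 rises to a double bond. The ring is gone and the products are two molecules: the diene `[CH2:1]=[C:9](CCC)[C:3](=[CH2:2])C(F)(F)F`, whose ends C1 and C2 are now terminal methylene carbons, with the propyl group still on C9 and the trifluoromethyl group still on C3; and carbon dioxide `O=[C:7]=[O:4]`, in which C7 bears two double-bonded oxygens, O4 being one of them.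

Barriers from the reactant at its lowest located minimum, in electronic energy, in the gas phase, on geometries optimised at B3LYP-D3(BJ)/def2-SVP. -1.5 kcal/mol: by so much this step's barrier moves from M06-2X/def2-TZVP, 45.5 kcal/mol, to ωB97M-V/def2-TZVP, 44.0 kcal/mol. Its class, 476 steps computed alike, has a median of -1.4 kcal/mol for that change, with eight of ten from -1.8 kcal/mol to -0.9 kcal/mol: this step lies inside that span. What to allow for on a next step of this class computed alike: 0.5 kcal/mol around the barrier at M06-2X/def2-TZVP with the class's median added, as in eight of ten or more of these steps. For this step the sum is 44.1 kcal/mol and the barrier at ωB97M-V/def2-TZVP 44.0 kcal/mol: 0.1 kcal/mol apart, within the allowance.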